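Before any numbers, look at what hangs on the atoms that will react. In `COC(=O)[C:4](C(=O)OC)=[N+:2]=[N-:7]`, C4 carries two methyl ester groups and is the carbon end of the diazo unit, with N2 next to it and N7 at the outer end. In `COC(=O)C[C:9]#[CH:6]`, the triple bond runs between C9 and C6. C9 carries a methylene group with a further methyl ester group on it, and C6 carries a hydrogen and nothing else. The product as drawn is `COC(=O)C[C:9]1=[CH:6][N:7]=[N:2][C:4]1(C(=O)OC)C(=O)OC`. Reading one side against the other, two bonds form, C4-C9 and N7-C6, so a ring of five atoms closes through C4, N2, N7, C6 and C9. C4-N2 drops to a single bond, and C9-C6 goes from a triple to a double bond. Both ester groups stay on C4. The step drawn here, read from left to right, is a 1,3-dipolar cycloaddition of a diazo compound to an alkyne.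

As someone planning this reaction, I have two questions. How high is the barrier to this step? And how much does the number differ from level to level?

The saddle point and the minima on both sides were optimised at B3LYP-D3(BJ)/def2-SVP, and every other level here is a single point on those geometries. At the saddle point the reacting atoms form a ring of five atoms. The level is B3LYP-D3(BJ)/def2-SVP in the gas phase, the energies are given in electronic energy and a barrier is counted from the separated molecules, unless something else is named. On that footing the calculation arrives at a barrier that comes to 12.6 kcal/mol in electronic energy above the separated molecules at B3LYP-D3(BJ)/def2-SVP in the gas phase.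

Swapping the basis set alone yields a barrier that comes to 18.6 kcal/mol in electronic energy above the separated molecules at B3LYP-D3(BJ)/def2-TZVP//B3LYP-D3(BJ)/def2-SVP in the gas phase. A second method on that same basis set yields a barrier that comes to 22.6 kcal/mol in electronic energy above the separated molecules at M06-2X/def2-TZVP//B3LYP-D3(BJ)/def2-SVP in the gas phase. A third method, on the basis set of the geometry, yields a barrier that comes to 17.3 kcal/mol in electronic energy above the separated molecules at ωB97X-D/def2-SVP//B3LYP-D3(BJ)/def2-SVP in the gas phase.

What about the full step, from the two partners to the ring? The starting figure is a reaction energy of -45.9 kcal/mol in electronic energy between the separate, relaxed molecules of the two sides at B3LYP-D3(BJ)/def2-SVP in the gas phase. The swap of basis set brings a reaction energy of -38.3 kcal/mol in electronic energy between the separate, relaxed molecules of the two sides at B3LYP-D3(BJ)/def2-TZVP//B3LYP-D3(BJ)/def2-SVP in the gas phase. The second method brings a reaction energy of -40.8 kcal/mol in electronic energy between the separate, relaxed molecules of the two sides at M06-2X/def2-TZVP//B3LYP-D3(BJ)/def2-SVP in the gas phase. The third method brings a reaction energy of -50.9 kcal/mol in electronic energy between the separate, relaxed molecules of the two sides at ωB97X-D/def2-SVP//B3LYP-D3(BJ)/def2-SVP in the gas phase.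

Now each barrier goes beside the one at the geometry's own level, in the same order. In electronic energy in the gas phase, the change from B3LYP-D3(BJ)/def2-SVP to B3LYP-D3(BJ)/def2-TZVP//B3LYP-D3(BJ)/def2-SVP raises the barrier, counted from the separated molecules, by 6.0 kcal/mol. In electronic energy in the gas phase, the change from B3LYP-D3(BJ)/def2-SVP to M06-2X/def2-TZVP//B3LYP-D3(BJ)/def2-SVP raises the barrier, counted from the separated molecules, by 10.0 kcal/mol. In electronic energy in the gas phase, the change from B3LYP-D3(BJ)/def2-SVP to ωB97X-D/def2-SVP//B3LYP-D3(BJ)/def2-SVP raises the barrier, counted from the separated molecules, by 4.7 kcal/mol.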